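One bond has to be made and one broken in `C/[N:7]=[CH:1]/[CH:9]=[CH:8]\[O:3][C:6](=O)c1ccc(Br)cc1>>C[N:7](/[CH:1]=[CH:9]\[CH:8]=[O:3])[C:6](=O)c1ccc(Br)cc1`: N7-C6 forms and O3-C6 breaks. The step drawn here, read from left to right, is a 1,5-shift of an acyl group from oxygen to nitrogen. The reactant is an open-chain molecule with a backbone of five atoms, N7, C1, C9, C8 and O3. Along this chain, N7 is double-bonded to C1, C1 is singly bonded to C9, C9 is double-bonded to C8, and C8 is singly bonded to O3. N7 is an imine nitrogen and bears a methyl group besides C1. C1, C9 and C8 each bear one hydrogen. The double bond between N7 and C1 is drawn with the methyl group and C9 trans, and the double bond between C9 and C8 is drawn with C1 and O3 cis. O3 is the singly bonded oxygen of an enol ester, and C6 is the carbonyl carbon of that ester. Besides O3, C6 bears a doubly bonded oxygen, which is a bystander in the drawn bond changes, and a six-membered benzene ring with bromine para to C6. The chain between N7 and O3 reorganises in the same step: C1-C9 rises to a double bond, C8-O3 rises to a double bond, N7-C1 drops to a single bond, and C9-C8 drops to a single bond. In the product, N7 is a tertiary amide nitrogen bearing the methyl group, C1 and C6. C8 is an aldehyde carbon with O3 as its carbonyl oxygen, and the new double bond between C1 and C9 is drawn with N7 and C8 cis. Geometries from B3LYP-D3(BJ)/def2-SVP; on them electronic energies in the gas phase, barriers from the reactant at its lowest located minimum. From M06-2X/def2-TZVP to ωB97M-V/def2-TZVP this step's barrier goes from 15.5 kcal/mol to 14.2 kcal/mol: by -1.3 kcal/mol. In its class, 96 steps computed alike, the same change comes to -0.8 kcal/mol in the median and to between -1.8 kcal/mol and -0.5 kcal/mol in eight of ten: this step lies inside that span. For a next step of this class computed alike: add the class's median to the barrier at M06-2X/def2-TZVP and allow for 1.0 kcal/mol: in eight of ten or more of these steps the sum lay that near the barrier at ωB97M-V/def2-TZVP. This step's own sum, 14.7 kcal/mol, misses its barrier at ωB97M-V/def2-TZVP by 0.5 kcal/mol: within the allowance; taken as it is, the barrier at M06-2X/def2-TZVP misses that at ωB97M-V/def2-TZVP by 1.3 kcal/mol; this step is one of the 96 steps counted.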